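The question is this: which bonds have to be made and broken in the step `c1cc(-c2ccncc2)[c:1]([N:8]=[N+:7]=[N-:6])[n:9]c1>>c1cc(-c2ccncc2)[c:1]2[n:8][n:7][n:6][n:9]2c1`, and where does its barrier stand within its class? The step drawn here, read from left to right, is an azide-tetrazole ring closure. The bond to be made is N9-N6, and the drawing has no bond to break. The reactant `[N-:6]=[N+:7]=[N:8][c:1]1[n:9]cccc1-c1ccncc1` is a pyridine ring with substituents on two neighbouring carbons. C1, the ring carbon next to the ring nitrogen N9, carries the azide group through N8. In the azide chain, N7 bears a formal positive charge and the terminal N6 a formal negative charge. The ring carbon on the other side of C1 carries another pyridine ring, joined through the carbon opposite that ring's nitrogen. N9 has two ring neighbours in the reactant and no substituent. The new bond joins the terminal atom of the chain to N9, and a five-membered ring closes from C1, N8, N7, N6 and N9. This tetrazole ring of four nitrogens and one carbon shares the atoms C1 and N9 with the six-membered ring, which gives the fused bicycle of the product `c1cc(-c2ccncc2)[c:1]2[n:8][n:7][n:6][n:9]2c1`. The product as drawn carries no formal charges. C1-N8 is a single bond in the reactant and gains double-bond character in the ring of the product. N7-N6 is drawn double in the azide and is a ring bond of the product. The zero of every barrier is the reactant at its lowest located minimum; the geometries are those optimised in the gas phase, and a solvent model enters by single-point energies on them; every barrier here is an electronic energy at B3LYP-D3(BJ)/def2-SVP. The barrier of this step is 19.6 kcal/mol in the gas phase, 19.2 kcal/mol in a conductor-like polarizable continuum model of toluene, and the shift is -0.4 kcal/mol. Across the 414 steps counted in this class, eight of ten shifts lie from -0.9 kcal/mol to -0.2 kcal/mol, around a median of -0.6 kcal/mol; this step belongs to those counted and lies within that span. With a further step of the class in view, the barrier in the conductor-like model of toluene is estimated as the one in the gas phase less 0.6 kcal/mol, the margin being 0.4 kcal/mol, the farthest that the span runs from its median; the margin takes up the spread of the shift: how near a continuum model comes to a real solvent is another matter; the margin of this class is larger than half of its median shift (0.4 kcal/mol against 0.6 kcal/mol): in eight of ten counted steps the barrier shifts the same way, by -0.9 kcal/mol at one end and -0.2 kcal/mol at the other. Carried out on this step, the rule gives 19.6 kcal/mol less 0.6 kcal/mol, that is 19.0 kcal/mol, while the conductor-like model of toluene gives 19.2 kcal/mol, so that 0.2 kcal/mol lies between the two, inside the margin; the barrier in the gas phase, left as it is, lies 0.4 kcal/mol from the value computed in the conductor-like model of toluene.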